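The drawn reaction `CC(=O)[C:4]#[N+:3][O-:7].C/[CH:6]=[CH:9]/C(F)(F)F>>CC(=O)[C:4]1=[N:3][O:7][C@H:6](C)[C@H:9]1C(F)(F)F` puts three groups on or beside the reacting atoms. An acetyl group stands on C4, the carbon end of the nitrile oxide `CC(=O)[C:4]#[N+:3][O-:7]`, so the carbonyl carbon is bonded directly to the atom that carries the triple bond to N3. Beyond N3 lies O7, and the drawing gives N3 a formal positive charge and O7 a formal negative one. The alkene `C/[CH:6]=[CH:9]/C(F)(F)F` has two different ends, each holding one hydrogen: C6 bears a methyl group and C9 bears a trifluoromethyl group, and the two groups are drawn trans across C9-C6. The reacting unit of the nitrile oxide thus has two ends, C4 and O7, and the alkene offers two ends, C9 and C6. The product `CC(=O)[C:4]1=[N:3][O:7][C@H:6](C)[C@H:9]1C(F)(F)F` shows which end meets which: C4 is joined to C9 and O7 is joined to C6. Two bonds form, C4-C9 and O7-C6. The product is a five-membered ring of C4, N3, O7, C6 and C9, with C4-N3 as its one double bond. The acetyl group stays on C4 outside the ring, so the acetyl group and the trifluoromethyl group stand on neighbouring ring atoms, C4 and C9, while the methyl group stands on C6, next to the ring oxygen O7. C6 and C9 are both stereocentres as drawn. At the saddle point the reacting atoms form a ring of five atoms.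

No structure was relaxed in a solvent: each number there rests on single points at the gas-phase geometries and is set against the gas phase; energies are electronic, at B3LYP-D3(BJ)/def2-SVP, the barrier counted from the complex of the two partners; 0.5 kcal/mol or less counts as about the same. For this step the calculation finds a barrier of 14.3 kcal/mol in the gas phase. For acetonitrile, the conductor-like model lowers the barrier by 0.8 kcal/mol; SMD lowers it by 0.7 kcal/mol. For toluene, the conductor-like model lowers the barrier by 0.4 kcal/mol; SMD raises it by 0.1 kcal/mol: both count as about the same as in the gas phase. In the conductor-like model the barrier comes out about the same in acetonitrile and in toluene: 0.4 kcal/mol apart. By charge is meant the IAO charge. The labelled atoms are C4, N3 and O7 of the nitrile oxide with C6 and C9 of the alkene: at them C4-C9 and O7-C6 form, C9-C6 drops to a single bond, and C4-N3 goes from drawn triple to drawn double. The labelled atoms bear 0.21 e less charge, whatever its sign, at the transition state than at the reactant end of the path. Of every 100 steps computed alike whose labelled atoms bear over 0.10 e less charge, signs aside, at the transition state, acetonitrile in the conductor-like model lowers the barrier in 31, leaves it about the same in 35 and raises it in 34: this step is one of the 31 with the lower barrier; in SMD acetonitrile lowers this step's barrier.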